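One group is all that separates these two reactions: the 3,5-difluorophenyl group of one member becomes the methoxymethyl group of the other. Both members start from the same diene, `C/[CH:3]=[CH:4]/[CH:5]=[CH2:1]`. The partner that carries the change is `Fc1cc(F)cc(C[CH:8]=[O:7])c1` in the 3,5-difluorophenyl member and `COCC[CH:8]=[O:7]` in the methoxymethyl member. For the 3,5-difluorophenyl member the reaction as drawn is `C/[CH:3]=[CH:4]/[CH:5]=[CH2:1].Fc1cc(F)cc(C[CH:8]=[O:7])c1>>C[C@H:3]1[CH:4]=[CH:5][CH2:1][C@@H:8](Cc2cc(F)cc(F)c2)[O:7]1`. Two bonds form, C1-C8 and C3-O7, and a six-membered ring closes with O7 in it. C5-C4 rises to a double bond, while C8-O7, C1-C5 and C4-C3 each drop to a single bond.

In both partners the varied group stands on the methylene carbon bonded to C8. That methylene carbon keeps its bonds as drawn, and the varied group lies beyond it, on no atom that gains a bond and next to none. Does a change placed there reach the barrier, and by how much? Does it reach the new bonds at the transition state, and does it alter how evenly they form or where the step ends?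

What follows is electronic energy at ωB97M-V/def2-TZVP on geometries from B3LYP-D3(BJ)/def2-SVP in the gas phase, with each barrier counted from the separated molecules, wherever nothing else is named. From the 3,5-difluorophenyl member to the methoxymethyl member the barrier in electronic energy above the separated molecules at ωB97M-V/def2-TZVP//B3LYP-D3(BJ)/def2-SVP in the gas phase goes up by 4.8 kcal/mol, from 19.7 kcal/mol to 24.5 kcal/mol.

At each transition state the reacting atoms form a ring of six atoms, in the endo shape. C8 carries the methylene carbon with the varied group, and the bond to ask about next is C1-C8; then comes C3-O7. Progress along these bonds is read from bond orders, and the bond orders are of Wiberg's kind, in the IAO basis, at B3LYP-D3(BJ)/def2-SVP. What share of its change has each new bond made at the saddle point, member against member? The two members are about the same in the mean share of their change in bond order that the two forming bonds have made, the share of its change in bond order that C1-C8 has made and the share of its change in bond order that C3-O7 has made, all at the transition state. Within a single member, which of the two has come further? At the transition state of the 3,5-difluorophenyl member, C3-O7 is less advanced than C1-C8. Along the path, the transition state is central in both members.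

How evenly do the two new bonds form? The synchronicity at the transition state of the 3,5-difluorophenyl member, 0.75, is smaller than that at the transition state of the methoxymethyl member, 0.81.

And where does the step end? The reaction energy in electronic energy between the separate, relaxed molecules of the two sides at ωB97M-V/def2-TZVP//B3LYP-D3(BJ)/def2-SVP in the gas phase for the 3,5-difluorophenyl member, -30.5 kcal/mol, is lower than that for the methoxymethyl member, -29.3 kcal/mol.

The remaining comparison concerns the barrier at the level of the geometry optimisation: the barrier in electronic energy above the separated molecules at B3LYP-D3(BJ)/def2-SVP in the gas phase for the methoxymethyl member, 19.8 kcal/mol, is higher than that for the 3,5-difluorophenyl member, 13.1 kcal/mol.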